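In `C[C:6](C)=[CH2:5]` the carbon C6 bears two methyl groups and is doubly bonded to the methylene carbon C5. In `N#C[CH:8]=O` the carbon C8 carries a cyano group, a doubly bonded oxygen and the hydrogen H8. The product `C[CH:6](C)[CH2:5][C:8](=O)C#N` shows what has to happen between them. C5-C8 forms and joins the methylene carbon to the carbonyl carbon. C6-H8 forms and places the hydrogen on the carbon that holds the two methyl groups. C8-H8 breaks, and C6-C5 drops to a single bond. The carbonyl group and the cyano group stand unchanged on C8 in the product, and both methyl groups stay on C6. The whole step reads `C[C:6](C)=[CH2:5].N#C[CH:8]=O>>C[CH:6](C)[CH2:5][C:8](=O)C#N`. The four atoms that take part are C5, C6, H8 and C8, and at the saddle point the reacting atoms form a ring of four atoms. The saddle point and the minima on both sides of it were optimised at B3LYP-D3(BJ)/def2-SVP in the gas phase; each other level named below is a single point on those structures. Two questions are open. How high is the barrier of this step at the geometry's own level? What does each of the other levels give for the same step, and by how much does each differ from the geometry's own level? A convention for the energies comes before any number: unless something else is named, an energy here is an electronic energy at B3LYP-D3(BJ)/def2-SVP in the gas phase, and a barrier is counted from the separated molecules. For the addition of the aldehyde's C8 and H8 across the alkene, keeping the structures of the saddle point and of the minima on both sides as B3LYP-D3(BJ)/def2-SVP gave them, the barrier in electronic energy above the separated molecules in the gas phase is 37.8 kcal/mol at B3LYP-D3(BJ)/def2-SVP, 43.5 kcal/mol at B3LYP/def2-SVP, 40.5 kcal/mol at M06-2X/def2-TZVP and 40.3 kcal/mol at ωB97M-V/def2-TZVP. The differences are then taken in the same order of levels, each against the level of the geometry. With the same basis set as the geometry's own level, set against B3LYP-D3(BJ)/def2-SVP, B3LYP/def2-SVP//B3LYP-D3(BJ)/def2-SVP raises the barrier, counted from the separated molecules, by 5.7 kcal/mol, both in electronic energy in the gas phase. For the next level in the series, set against B3LYP-D3(BJ)/def2-SVP, M06-2X/def2-TZVP//B3LYP-D3(BJ)/def2-SVP raises the barrier, counted from the separated molecules, by 2.7 kcal/mol, both in electronic energy in the gas phase. For the remaining level, set against B3LYP-D3(BJ)/def2-SVP, ωB97M-V/def2-TZVP//B3LYP-D3(BJ)/def2-SVP raises the barrier, counted from the separated molecules, by 2.4 kcal/mol, both in electronic energy in the gas phase.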